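The question is how high the barrier of the step `C/[N:4]=[C:7](\C)C[CH:3]=O>>C[N:4]1[C:3](=O)C[CH:7]1C` stands, how long the two bonds to the moving hydrogen H3 are at the transition state, and where on the path that transition state lies.

The forecaster thought of a single closure over four centres in which N4 would attack C3 with its lone pair and H3 would pass as a hydride from C3 to C7. The forecaster pictured the imine and the aldehyde exchanging roles: C3 would end as an amide carbon and C7 would end as a saturated ring carbon bearing hydrogen.

The drawn structures give the frame for that thought. In the open chain, C3 carries the oxygen and H3 and is joined through a methylene carbon to C7. C7 bears a methyl group and a double bond to N4, and N4 bears the second methyl group. In the product, N4, C3, the methylene carbon and C7 make up a four-membered ring, C3 keeps its double bond to oxygen, and the former H3 sits on C7. Two bonds form, C3-N4 and C7-H3. C3-H3 breaks, and C7-N4 drops to a single bond.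

The forecaster reasoned that H3 would have to travel on a bent path through a tight arrangement of atoms. It reasoned that overlap between the breaking carbon-hydrogen bond and the carbon-nitrogen double bond should be poor on such a path. The forecaster argued that the closing ring should also pay for its compressed angles. The forecaster concluded that these costs should decide the height of the barrier.

The forecaster judged that the new amide bond and the new carbon-hydrogen bond would bring a gain in energy. It reasoned that the four-membered ring would consume much of that gain. One should then expect a transition state midway along the path, with H3 shared about equally between C3 and C7. The forecaster inferred that both bonds to H3 should have stretched lengths of the same order at that point.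

Now to the calculation, item by item, with the height of the barrier as the opening item. Unless something else is named, an energy here is an electronic energy at ωB97M-V/def2-TZVP on geometries from B3LYP-D3(BJ)/def2-SVP in the gas phase, and a barrier is counted from the minimum at the reactant end of the path. Across the levels of theory, with the saddle point and the minima on both sides kept as optimised at B3LYP-D3(BJ)/def2-SVP, the barrier in electronic energy above the minimum at the reactant end of the path in the gas phase comes to 81.7 kcal/mol at B3LYP-D3(BJ)/def2-SVP, 84.8 kcal/mol at M06-2X/def2-TZVP and 83.1 kcal/mol at ωB97M-V/def2-TZVP. The blind forecast of 40.0 kcal/mol for the barrier in electronic energy above the minimum at the reactant end of the path at ωB97M-V/def2-TZVP//B3LYP-D3(BJ)/def2-SVP in the gas phase was 43.1 kcal/mol too low. The same path ends with a reaction energy in electronic energy between the minima at the two ends of the path at ωB97M-V/def2-TZVP//B3LYP-D3(BJ)/def2-SVP in the gas phase that comes to -16.9 kcal/mol.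

The second question is the geometry around H3. H3 begins on C3 with C3-H3 measuring 1.12 Å at the reactant end of the path, and the optimised saddle point has C3-H3 measuring 1.55 Å at the transition state. For this bond, the forecast of 1.40 Å for C3-H3 was 0.15 Å too short. On the receiving side, the path ends with C7-H3 measuring 1.11 Å at the product end of the path, and the transition state has C7-H3 measuring 1.80 Å at the transition state. The forecast of 1.45 Å for C7-H3 was 0.35 Å too short. The ring bond completes the geometry: the computed structure has C3-N4 measuring 1.65 Å, and the path closes with C3-N4 measuring 1.37 Å at the product end of the path.

The third question needs bond orders, and the charges are IAO charges and the bond orders are of Wiberg's kind, in the IAO basis, at B3LYP-D3(BJ)/def2-SVP. Among the bonds that form and break, the saddle point carries C3-H3 with a bond order of 0.41 at the transition state, C7-H3 with a bond order of 0.23 and C3-N4 with a bond order of 0.66. H3 is thus shared less equally than forecast, and is bound more to C3 than to C7 at the saddle point. The drawn double bond appears there as C7-N4 with a bond order of 1.36. On the carbon that receives the hydrogen, C7-H3 stands at 25% of its change in bond order. For the two bonds at C3, C3-N4 stands at 55% of its change in bond order, and C3-H3 stands at 55% of its change in bond order. Over the whole step, on average the three forming and breaking bonds stand at 45% of their change in bond order. As for the position of the saddle point on the path, the blind forecast that the transition state would be central holds: the saddle point is central.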